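Two molecules meet, `F[C:9]([CH:8]=[CH2:4])=[CH2:5]` and `CO/[CH:7]=[CH:6]/C=O`, and this one pair of starting structures can go four ways. `[CH2:4]=[CH:8][C:9](=[CH2:5])F` carries fluorine on C9, within a chain of four carbons that ends in C4 and C5. `CO/[CH:7]=[CH:6]/C=O` holds a methoxy group on C7 and a formyl group on C6. The two chain ends can meet these two carbons in two pairings. On the meta paths, `F[C:9]([CH:8]=[CH2:4])=[CH2:5].CO/[CH:7]=[CH:6]/C=O>>CO[C@@H:7]1[CH2:4][CH:8]=[C:9](F)[CH2:5][C@H:6]1C=O`, C4-C7 and C5-C6 form, and the new ring is that of `CO[C@@H]1CC=C(F)C[C@H]1C=O`. On the para paths, `F[C:9]([CH:8]=[CH2:4])=[CH2:5].CO/[CH:7]=[CH:6]/C=O>>CO[C@@H:7]1[CH2:5][C:9](F)=[CH:8][CH2:4][C@H:6]1C=O`, C4-C6 and C5-C7 form, and the new ring is that of `CO[C@@H]1CC(F)=CC[C@H]1C=O`.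

In both pairings C8-C9 rises to a double bond, C4-C8 drops to a single bond, C9-C5 drops to a single bond, and C6-C7 drops to a single bond as well. Each pairing then goes by two paths, endo and exo. All four transition states have the reacting atoms in a ring of six atoms, and in all four the formyl group is s-cis to the reacting C6-C7 double bond. The rivals are endo meta, endo para, exo para and exo meta. How far have the new bonds come at each transition state? How high is each barrier? What sets the four structures apart?

Start with the progress of the new bonds, taking the four structures in turn. Here bond orders are Wiberg bond orders in the IAO basis and charges are IAO charges, at B3LYP-D3(BJ)/def2-SVP. For the opening member of the series, the two forming bonds have made 38% of their change in bond order on average at the transition state of the endo meta path, and the transition state of the endo meta path is early. Turning to the other endo structure, the two forming bonds have made 37% of their change in bond order on average at the transition state of the endo para path, and the transition state of the endo para path is early. On the exo side, the two forming bonds have made 40% of their change in bond order on average at the transition state of the exo para path, and the transition state of the exo para path is central. The remaining structure completes the set: the two forming bonds have made 41% of their change in bond order on average at the transition state of the exo meta path, and the transition state of the exo meta path is central.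

Now the heights of these four structures. Barriers are counted from the separated molecules; unless something else is named they are given in electronic energy, in the gas phase, at ωB97M-V/def2-TZVP//B3LYP-D3(BJ)/def2-SVP. The calculation arrives at a barrier of 24.9 kcal/mol in electronic energy above the separated molecules at ωB97M-V/def2-TZVP//B3LYP-D3(BJ)/def2-SVP in the gas phase on the endo meta path. Next comes a barrier of 24.0 kcal/mol in electronic energy above the separated molecules at ωB97M-V/def2-TZVP//B3LYP-D3(BJ)/def2-SVP in the gas phase on the endo para path. The third structure shows a barrier of 25.0 kcal/mol in electronic energy above the separated molecules at ωB97M-V/def2-TZVP//B3LYP-D3(BJ)/def2-SVP in the gas phase on the exo para path. The fourth stands at a barrier of 26.0 kcal/mol in electronic energy above the separated molecules at ωB97M-V/def2-TZVP//B3LYP-D3(BJ)/def2-SVP in the gas phase on the exo meta path.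

What do these heights say about the two endo paths? The barrier in electronic energy above the separated molecules at ωB97M-V/def2-TZVP//B3LYP-D3(BJ)/def2-SVP in the gas phase of the endo para path and that of the endo meta path lie 0.9 kcal/mol apart, which counts as about the same. The endo para path and the endo meta path lie too close to name a winner. And the two para paths, which differ in their endo or exo approach? The barrier in electronic energy above the separated molecules at ωB97M-V/def2-TZVP//B3LYP-D3(BJ)/def2-SVP in the gas phase of the exo para path and that of the endo para path lie 1.0 kcal/mol apart, which counts as about the same. For the two meta paths, the barrier in electronic energy above the separated molecules at ωB97M-V/def2-TZVP//B3LYP-D3(BJ)/def2-SVP in the gas phase on the exo meta path, 26.0 kcal/mol, is higher than that on the endo meta path, 24.9 kcal/mol. Across the whole series the computed values span a range of 2.0 kcal/mol between the lowest and the highest value of the barrier in electronic energy above the separated molecules at ωB97M-V/def2-TZVP//B3LYP-D3(BJ)/def2-SVP in the gas phase in the series.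

What then differs between the transition states? One question concerns how evenly the two new bonds have grown. In rising order of the synchronicity at the transition state: the exo para path, 0.68; the exo meta path, 0.75; the endo meta path, 0.81, and the endo para path, 0.81, about the same. For the two exo structures the bonds can be named one at a time: at the transition state of the exo meta path, C5-C6 is less advanced than C4-C7. The same question on the para pairing gets its own reply: at the transition state of the exo para path, C5-C7 is further along than C4-C6.

A second question concerns the charge on the four carbons that meet. At the chain ends the computed charges are these: in rising order of the charge on C4 at the transition state: the endo meta path, -0.28 e; the exo meta path, -0.25 e, and the endo para path, -0.24 e, and the exo para path, -0.24 e, about the same. The other end of the chain has its own series: in rising order of the charge on C5 at the transition state: the endo para path, -0.34 e; the endo meta path, -0.30 e, and the exo meta path, -0.30 e, and the exo para path, -0.30 e, about the same. On the carbons bearing the oxygen groups, the endo meta structure has C6 with a charge of -0.20 e at the transition state of the endo meta path beside C7 with a charge of 0.09 e. The endo para structure has C6 with a charge of -0.23 e at the transition state of the endo para path beside C7 with a charge of 0.11 e. The exo para structure has C6 with a charge of -0.27 e at the transition state of the exo para path beside C7 with a charge of 0.12 e. The exo meta structure has C6 with a charge of -0.24 e at the transition state of the exo meta path beside C7 with a charge of 0.10 e.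

One thing remains open: where do the four paths end up, once the ring is closed and relaxed? In rising order of the reaction energy in electronic energy between the separate, relaxed molecules of the two sides at ωB97M-V/def2-TZVP//B3LYP-D3(BJ)/def2-SVP in the gas phase: the endo para path, -38.4 kcal/mol, and the endo meta path, -38.0 kcal/mol, and the exo meta path, -38.0 kcal/mol, and the exo para path, -37.8 kcal/mol, about the same.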